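Start with the groups at the reacting atoms, in `COC(=O)C[C:6](=[CH2:8])[CH2:9][N+:1](C)(C)[O-:5]>>COC(=O)C[C:6]([CH2:8][O:5][N:1](C)C)=[CH2:9]`. N1 carries two methyl groups, C9 and O5, and the drawing puts a formal positive charge on N1 and a formal negative charge on O5. C9 is a methylene group joining N1 to C6. C6 is the inner alkene carbon: it holds C9, a double bond to the methylene end C8, and a side arm, a methylene group leading to a methyl ester.

As drawn, from left to right, this step is a [2,3]-Meisenheimer rearrangement of an allylic amine oxide.

The reactant is a single molecule, neutral overall, with its two formal charges on directly bonded atoms. The reacting atoms form a chain that runs O5, N1, C9, C6, C8, and the two ends of that chain, O5 and C8, are the atoms that join. C8-O5 forms as a new bond, and C9-N1 breaks. C8-C6 drops to a single bond, and C6-C9 rises to a double bond. In the product, C8 bears O5, N1 and O5 are neutral as drawn, and C9 is the methylene end of the new double bond to C6.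

Both barriers count from the reactant at its lowest located minimum, at B3LYP-D3(BJ)/def2-SVP in the gas phase, with geometries and harmonic frequencies of that level; in this class one molecule passes through the saddle point. Zero-point energy is what a molecule's vibrations keep at absolute zero; a barrier takes in its change from starting point to saddle point. With zero-point energy the barrier of this step reads 12.0 kcal/mol, in electronic energy 13.1 kcal/mol: they differ by the correction, -1.1 kcal/mol. The class is counted over 91 steps: their median correction is -1.5 kcal/mol, and four in five of them fall between -1.9 kcal/mol and -0.9 kcal/mol; the step told here lies inside that range. Once 1.5 kcal/mol was taken off, the electronic barrier came within the margin, 0.6 kcal/mol, of the barrier with zero-point energy in at least four of five counted steps; estimate a further step likewise. 13.1 kcal/mol less 1.5 kcal/mol leaves 11.6 kcal/mol; computed: 12.0 kcal/mol; the gap, 0.4 kcal/mol, lies inside the margin. This step's electronic barrier is better taken from ωB97M-V/def2-TZVP, which on the same geometries gives 24.8 kcal/mol.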